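`C[C:4](=[CH2:9])[N-:7][N+:3]#[C:8]c1cccc(F)c1`

The one bond that has to be made joins C8 to C9 in `C[C:4](=[CH2:9])[N-:7][N+:3]#[C:8]c1cccc(F)c1>>C[C:4]1=[N:7][N:3]=[C:8](c2cccc(F)c2)[CH2:9]1`. The drawing marks no bond for outright cleavage. C8-N3, drawn triple, is drawn double in the product; C4-C9 drops to a single bond; N7-C4 rises to a double bond. As drawn, from left to right, this step is a 1,5-electrocyclisation of an N-vinyl nitrile imine.

C8 carries a fluorophenyl ring, C4 carries a methyl group, and C9 is a methylene end. N7 bears the formal negative charge and N3 the formal positive one. The product is a five-membered ring. How close are C8 and C9 at the saddle point, and how far has each drawn change come there? Does charge pass between the two carbon ends on the way? How high is the climb, and where does the step end?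

The saddle point, which has a single imaginary frequency of 424i cm-1, places C8-C9 at 2.41 Å at the transition state, against C8-C9 at 1.50 Å at the product end of the path. For what follows, by bond order is meant the Wiberg bond order in the IAO basis, by charge the IAO charge, at B3LYP-D3(BJ)/def2-SVP. The new bond stands at a C8-C9 bond order of 0.32 at the transition state, and C8-C9 has made 27% of its change in bond order. Around the forming ring, the same structure has a C8-N3 bond order of 1.98, a C4-C9 bond order of 1.54 and an N7-C4 bond order of 1.30. For N7-N3, drawn single on both sides, the calculation has an N7-N3 bond order of 1.37. This is an early transition state, and the path runs in one stage.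

As for the two carbon ends, C8 shows a charge of 0.05 e on C8 at the reactant end of the path and a charge of 0.05 e on C8 at the transition state. C9 shows a charge of -0.38 e on C9 at the reactant end of the path and a charge of -0.38 e on C9 at the transition state.

Now the energies: read every energy as electronic energy at ωB97X-D/def2-TZVP on geometries from B3LYP-D3(BJ)/def2-SVP in the gas phase unless the sentence names something else, and every barrier as measured from the minimum at the reactant end of the path. In the calculation, with the saddle point and the minima on both sides kept as optimised at B3LYP-D3(BJ)/def2-SVP, the barrier in electronic energy above the minimum at the reactant end of the path in the gas phase comes to 17.2 kcal/mol at B3LYP-D3(BJ)/def2-SVP, 16.2 kcal/mol at B3LYP/6-31G(d), 16.8 kcal/mol at M06-2X/6-311+G(d,p), 15.8 kcal/mol at PBE0-D3(BJ)/def2-TZVP and 16.0 kcal/mol at ωB97X-D/def2-TZVP. Does a continuum medium move the barrier? Here, at B3LYP-D3(BJ)/def2-SVP, in electronic energy, the SMD (solvation model based on density) continuum model of acetonitrile in place of the gas phase moves the barrier, counted from the reactant at its lowest located minimum, by 0.4 kcal/mol, which counts as about the same. The step ends, in the calculation, with a -48.9 kcal/mol reaction energy at ωB97X-D/def2-TZVP//B3LYP-D3(BJ)/def2-SVP in the gas phase, in electronic energy, between the minima at the two ends of the path.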